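`F[C:4]([CH:6]=[CH2:3])=[CH2:1].COC(=O)[C:8](F)=[CH2:9]>>COC(=O)[C@:8]1(F)[CH2:1][C:4](F)=[CH:6][CH2:3][CH2:9]1`

`F[C:4]([CH:6]=[CH2:3])=[CH2:1].COC(=O)[C:8](CO)=[CH2:9]>>COC(=O)[C@@:8]1(CO)[CH2:1][C:4](F)=[CH:6][CH2:3][CH2:9]1`

The two reactions drawn here belong to one class: read from left to right, each is a Diels-Alder reaction.

The single change between the two structures is the group on C8: the fluoro member carries a fluorine atom there, the hydroxymethyl member a hydroxymethyl group. The diene is the same molecule in both members, a chain of four carbons running C1, C4, C6, C3, with double bonds between C1 and C4 and between C6 and C3 and a fluorine atom on C4. The dienophile in each member is a methyl ester whose carbonyl carbon is attached to C8, and C8 is joined by a double bond to the methylene carbon C9. In both reactions two bonds form, C3-C9 and C1-C8, and no bond breaks. C4-C1, C3-C6 and C9-C8 each drop to a single bond, and C6-C4 rises to a double bond. The varied group therefore sits directly on a reacting atom, one that receives the new bond C1-C8. Each product is a six-membered carbocycle, a cyclohexene closed through C1, C4, C6, C3, C9 and C8. Its ring double bond is C6-C4, with the fluorine atom still on C4, and C8 bears the ester group and the varied group.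

Both members' barriers are counted from the separated molecules; a gap is called only where it is larger than 1.0 kcal/mol; every barrier below is an electronic energy at B3LYP-D3(BJ)/def2-SVP; each structure is the one optimised in the gas phase, and the solvent model is laid on it by a single point.

The fluoro member comes to a barrier of 12.6 kcal/mol in the gas phase, the hydroxymethyl member to one of 10.4 kcal/mol; between the two lies a gap of 2.2 kcal/mol, the hydroxymethyl member being the lower.

The fluoro member's barrier stands at 12.1 kcal/mol and the hydroxymethyl member's at 10.3 kcal/mol in a conductor-like polarizable continuum model of acetonitrile: the two lie 1.8 kcal/mol apart, and the hydroxymethyl member has the lower barrier.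

Set against the gas phase, the conductor-like model of acetonitrile moves the fluoro member's barrier by -0.5 kcal/mol and the hydroxymethyl member's by -0.1 kcal/mol; with its sign, as the hydroxymethyl member's barrier less the fluoro member's, the gap reads -2.2 kcal/mol and then -1.8 kcal/mol: a move of 0.4 kcal/mol.

Across 3,459 counted pairs of 3,704 reactions in this class, the same change of medium moves a barrier by 0.8 kcal/mol in the median and a pair's gap by 0.4 kcal/mol, sizes without sign; eight of ten gaps move by 1.0 kcal/mol or less; where the gap is called in the gas phase, in 2,014 pairs, the order holds in the conductor-like model of acetonitrile in 1,714, turns in 3 and is too close to call in 297; this pair is one of those counted.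

For a further pair of this class, the gap in the conductor-like model of acetonitrile is usually found within 1.0 kcal/mol of the gap in the gas phase; a single barrier is another matter: its median move, 0.8 kcal/mol, is at least twice the gap's, 0.4 kcal/mol; these numbers are on the change of medium alone, not on how true the continuum model is.

With 0.4 kcal/mol, the move of this pair's gap lies within the 1.0 kcal/mol that eight of ten keep; the hydroxymethyl member has the lower barrier in the gas phase and in the conductor-like model of acetonitrile alike: the order holds.

How often such an estimate holds was counted on some computed cases of the class; for further cases it may hold less often.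

Outside that comparison, on the same geometries, the more reliable ωB97M-V/def2-TZVP gives gas-phase barriers of 19.9 kcal/mol for the fluoro member and 19.2 kcal/mol for the hydroxymethyl member. By those values the two barriers are too close to rank. In acetonitrile, by the same solvent shifts as above, they become 19.4 kcal/mol for the fluoro member and 19.1 kcal/mol for the hydroxymethyl member, so there the two barriers are too close to rank.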